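`C[Si](C)(C)c1ccc[c:5]([O:8][C:2](C)=[S:6])c1`

Two bonds have to be made and broken here, C5-S6 and C5-O8, and you read them off this reaction: `C[Si](C)(C)c1ccc[c:5]([O:8][C:2](C)=[S:6])c1>>C[Si](C)(C)c1ccc[c:5]([S:6][C:2](C)=[O:8])c1`. The step drawn here, read from left to right, is a 1,3 shift of an aryl group from oxygen to sulfur in O-aryl thiono compounds. What do you have on the left? An aryl thionoacetate: the ring carbon C5 is bonded to O8, O8 is bonded to C2, and C2 carries a methyl group and a double bond to S6. What do you have on the right? An aryl thioacetate, with the ring carbon C5 bonded to sulfur and a carbonyl group at C2. Which bond is new on the product side? C5-S6 forms. Which one is gone? C5-O8 breaks. What about the two links at C2? O8-C2 rises to a double bond, and C2-S6 drops to a single bond. And what sits at C5? It is a carbon of a benzene ring, flanked by two ring carbons that each carry a hydrogen. The trimethylsilyl group stands meta to C5, on the ring carbon one atom beyond one of those neighbours. Reaction energies are differences between the reactant and the product, each at its lowest located minimum; the comparison is of electronic energies in the gas phase; one set of geometries, optimised at B3LYP-D3(BJ)/def2-SVP, serves both levels. The reaction energy of this step is -11.0 kcal/mol at B3LYP-D3(BJ)/def2-SVP, -13.3 kcal/mol at B3LYP-D3(BJ)/def2-TZVP; that is a shift of -2.3 kcal/mol. For this class (253 counted steps), the same change of level shifts the reaction energy by -2.4 kcal/mol in the median, by -2.9 kcal/mol to -2.2 kcal/mol in eight of ten; this step is among those counted and lies inside that span. For a further step in this class, its reaction energy at B3LYP-D3(BJ)/def2-SVP less 2.4 kcal/mol stands for the one at B3LYP-D3(BJ)/def2-TZVP, give or take 0.5 kcal/mol, that span's farthest reach from its median; that margin is on the change of level alone. Worked on this step, -11.0 kcal/mol less 2.4 kcal/mol makes -13.4 kcal/mol; the value computed at B3LYP-D3(BJ)/def2-TZVP is -13.3 kcal/mol; the difference, 0.1 kcal/mol, is inside the margin; if the 2.4 kcal/mol is left out, the gap comes to 2.3 kcal/mol.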